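In the drawing `C[C@@]12[C@H]([C@H](C(C(C)C)=O)CCC1=C)[C@@](C)(C[C@@H](OC(/C(=C/C)C)=O)[C@@]1(O)CC(=O)OC1)[C:1](C(=O)[C@@H]2O)=[CH2:8].C1[CH:5]CCCC1>>O=C1[C@H](O)[C@@]2(C)C(CC[C@H]([C@@H]2[C@@]([C:1]1[CH2:8][CH:5]1CCCCC1)(C)C[C@H]([C@@]1(O)CC(=O)OC1)OC(=O)/C(C)=C/C)C(C(C)C)=O)=C` C8 is the methylene end of the double bond to C1 and carries two hydrogens. C1 is bonded on one side to a ketone carbonyl carbon and on the other to a ring carbon that bears a methyl group and no hydrogen. C5 is the radical carbon of the cyclohexyl radical, a ring carbon with one hydrogen and two ring neighbours. A second methylene group stands elsewhere in the substrate, and it is drawn unchanged on the right.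

Which bonds change? C8-C5 forms as a new bond. C1-C8 becomes single. On the right, the unpaired electron is drawn on C1, next to the carbonyl carbon.

The step is an attack of a carbon radical at the methylene carbon of an alkene that bears a carbonyl group.

How far apart are C8 and C5 in the transition structure, and what has become of C1-C8 there? The computed structure shows C8-C5 measuring 2.40 Å in the transition structure, alongside C1-C8 measuring 1.35 Å in the transition structure. The reactant has a C1-C8 length of 1.33 Å in the path's first minimum. The product has C8-C5 of length 1.55 Å in the path's last minimum and C1-C8 measuring 1.50 Å at the product end of the path.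

What does the step cost in energy?

OrbMol v2 (a neural network potential) provided energies and coordinates. From here on, barriers count from the partners' complex, in gas-phase electronic energy.

How high is the climb? The computation gives a barrier of 1.9 kcal/mol. The start is one located arrangement of the partners, in one conformer, which need not be the lowest.

And how do the two sides compare? The step comes with a -34.8 kcal/mol reaction energy, between the minima at either end. The potential was fitted to ωB97M-V/def2-TZVPD.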